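Let us put the step on the board: `C1COC(C[CH:1]=[O+:8][BH3-:6])O1>>C1COC(C[CH2:1][O:8][BH2:6])O1`. C1 carries one hydrogen and a methylene group. That methylene leads to a five-membered ring holding two oxygens. C1 is joined by a double bond to O8, which bears a formal positive charge. O8 is bonded to B6, which bears a formal negative charge and holds H6 and two further hydrogens. As drawn, from left to right, this step is a hydride shift from boron to carbon in the Lewis adduct of a borane and a carbonyl compound. Reading across the arrow, we see H6-C1 form and B6-H6 break. C1-O8 drops to a single bond, and both formal charges are gone.

What should such a structure do? The forecaster reasoned that the dative link from O8 to B6 would polarise the carbonyl and make C1 very electrophilic. It argued that this link would hold the hydride next to that carbon. Stretching B6-H6 should cost something, but the forecaster concluded that the transfer should be easy. For the whole step, the forecaster reasoned that a weak dative link, the carbon-oxygen pi bond and B6-H6 would give way to a strong covalent boron-oxygen bond and H6-C1. It expected oxygen lone pairs to donate back into the empty boron orbital, and it expected the charge separation to vanish. The product should therefore lie well below the adduct.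

So how high is the climb? What follows is electronic energy at ωB97M-V/def2-TZVP on geometries from B3LYP-D3(BJ)/def2-SVP in the gas phase wherever nothing else is named, with each barrier counted from the reactant at its lowest located minimum. The calculation gives this saddle point a barrier of 13.4 kcal/mol in electronic energy above the reactant at its lowest located minimum at ωB97M-V/def2-TZVP//B3LYP-D3(BJ)/def2-SVP in the gas phase. Our other starting point comes with a barrier of 13.4 kcal/mol in electronic energy above the minimum at the reactant end of the path at ωB97M-V/def2-TZVP//B3LYP-D3(BJ)/def2-SVP in the gas phase. Concerning that height, the blind forecast of 9.0 kcal/mol for the barrier in electronic energy above the reactant at its lowest located minimum at ωB97M-V/def2-TZVP//B3LYP-D3(BJ)/def2-SVP in the gas phase was 4.4 kcal/mol too low.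

We turn to the level of theory. With the saddle point and the minima on both sides kept as optimised at B3LYP-D3(BJ)/def2-SVP, the barrier in electronic energy above the reactant at its lowest located minimum in the gas phase comes to 15.1 kcal/mol at B3LYP-D3(BJ)/def2-SVP, 15.4 kcal/mol at B3LYP/6-31G(d), 14.6 kcal/mol at ωB97X-D/def2-SVP, 13.7 kcal/mol at ωB97X-D/def2-TZVP and 13.4 kcal/mol at ωB97M-V/def2-TZVP. Each of these can be held against the method that made the geometries. In electronic energy in the gas phase, the change from B3LYP-D3(BJ)/def2-SVP to B3LYP/6-31G(d)//B3LYP-D3(BJ)/def2-SVP moves the barrier, counted from the reactant at its lowest located minimum, by 0.3 kcal/mol, which counts as about the same. In electronic energy in the gas phase, the change from B3LYP-D3(BJ)/def2-SVP to ωB97X-D/def2-SVP//B3LYP-D3(BJ)/def2-SVP moves the barrier, counted from the reactant at its lowest located minimum, by 0.5 kcal/mol, which counts as about the same. In electronic energy in the gas phase, the change from B3LYP-D3(BJ)/def2-SVP to ωB97X-D/def2-TZVP//B3LYP-D3(BJ)/def2-SVP lowers the barrier, counted from the reactant at its lowest located minimum, by 1.4 kcal/mol.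

Last comes a surrounding medium, and we begin with one pair of models. Going from the gas phase to a conductor-like polarizable continuum model of acetonitrile at B3LYP-D3(BJ)/def2-SVP, in electronic energy, raises the barrier, counted from the reactant at its lowest located minimum, by 3.1 kcal/mol. Going from the gas phase to the SMD (solvation model based on density) continuum model of acetonitrile at B3LYP-D3(BJ)/def2-SVP, in electronic energy, raises the barrier, counted from the reactant at its lowest located minimum, by 3.5 kcal/mol. The second medium gets the same treatment. Going from the gas phase to a conductor-like polarizable continuum model of toluene at B3LYP-D3(BJ)/def2-SVP, in electronic energy, raises the barrier, counted from the reactant at its lowest located minimum, by 1.7 kcal/mol. Going from the gas phase to the SMD (solvation model based on density) continuum model of toluene at B3LYP-D3(BJ)/def2-SVP, in electronic energy, raises the barrier, counted from the reactant at its lowest located minimum, by 1.6 kcal/mol.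

Now to where the step leads. The path ends with a reaction energy of -38.7 kcal/mol in electronic energy between the minima at the two ends of the path at ωB97M-V/def2-TZVP//B3LYP-D3(BJ)/def2-SVP in the gas phase. The geometry's own method has a reaction energy of -38.2 kcal/mol in electronic energy between the minima at the two ends of the path at B3LYP-D3(BJ)/def2-SVP in the gas phase. The separate molecules give a reaction energy of -39.7 kcal/mol in electronic energy between the separate, relaxed molecules of the two sides at ωB97M-V/def2-TZVP//B3LYP-D3(BJ)/def2-SVP in the gas phase. The blind forecast of -44.0 kcal/mol for the reaction energy in electronic energy between the separate, relaxed molecules of the two sides at ωB97M-V/def2-TZVP//B3LYP-D3(BJ)/def2-SVP in the gas phase was 4.3 kcal/mol too low.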